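`[c:9]1(c(c(=O)cc(-c2ccccc2)o1)[C@@H](Sc1ccccc1)c1ccccc1)[O-:6].c1cc(ccc1[CH2:7][Br:1])F`

The bonds to be made and broken are O6-C7 and C7-Br1, and the reaction as drawn names both: `[c:9]1(c(c(=O)cc(-c2ccccc2)o1)[C@@H](Sc1ccccc1)c1ccccc1)[O-:6].c1cc(ccc1[CH2:7][Br:1])F>>c1(ccc(cc1)F)[CH2:7][O:6][c:9]1oc(-c2ccccc2)cc(=O)c1[C@H](c1ccccc1)Sc1ccccc1.[Br-:1]`. Reading across the arrow, O6-C7 forms and C7-Br1 breaks, and Br1 appears on the right as bromide. The step is a displacement of halide from an alkyl halide by an aryloxide.

The substrate is built on a six-membered ring that holds one oxygen atom, a carbonyl group and a phenyl group. O6 is drawn as the anionic oxygen of this reactant, attached to C9. C9 is a ring atom bonded to the ring oxygen, and its other ring neighbour carries a side chain: a single carbon that bears a phenyl group and a phenylthio group. In the fluorobenzyl bromide, C7 is a methylene carbon bearing Br1 and a benzene ring, with fluorine at the ring position opposite that methylene group.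

Several questions arise from these drawings. How far is C7 from O6 and from Br1 at the saddle? How much bonding do O6-C7 and C7-Br1 show there? Does C9-O6, drawn as a single bond on both sides, take part as well? And which partner supplies electrons?

The transition state has O6-C7 measuring 1.96 Å and C7-Br1 at 2.59 Å at the saddle point. Beside these lengths stand a C7-Br1 distance of 1.98 Å at the path's reactant end and an O6-C7 distance of 1.46 Å at the path's product end.

For the bonding, GFN2-xTB gave charges and Wiberg bond orders. The transition state shows O6-C7 with a bond order of 0.35 at the saddle point and C7-Br1 with a bond order of 0.41. On the substrate's side, the same structure carries C9-O6 with a bond order of 1.38.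

As for the electrons, each partner's share can be read separately. The substrate has given up charge at the saddle point, and the fluorobenzyl bromide has taken up charge at the saddle point.

What remains is energy: what is the barrier, and where does the step end? Behind the energies and structures stands a neural network potential, OrbMol v2. On this footing, the zero is the separate molecules, in gas-phase free energy (low modes after Grimme, at 298 K and 1 atm), where nothing else is named. For this step the calculation shows a 19.8 kcal/mol barrier. Across the arrow, the balance is a 17.4 kcal/mol reaction energy, between the isolated, relaxed molecules of both sides. The path was traced from one starting conformer. The potential stands in for ωB97M-V/def2-TZVPD. In a polar solvent, which stabilises the halide ion, such an alkylation as a rule runs downhill; the uphill reaction energy holds for the gas phase.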